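Notes on this one, for my own later use. The forecaster could see the structures, the bonds that change, the level and the medium. It could see no energy, no length and no bond order from the calculation. The step as drawn: `CC(C)[C:1]1=[CH:2][CH2:6][S:9](=O)(=O)[CH2:4][CH:8]=[C:10]1C>>CC(C)/[C:1](=[C:10](\C)[CH:8]=[CH2:4])[CH:2]=[CH2:6].O=[S:9]=O`.

The step drawn here, read from left to right, is a cheletropic loss of sulfur dioxide from a 2,7-dihydrothiepine 1,1-dioxide to a hexa-1,3,5-triene whose middle double bond is cis along the chain. In the triene that forms, the chain runs cis through the middle double bond, so the two other groups on that bond, one of them a methyl group, stand cis to each other; whether the bond is labelled E or Z depends only on the priority ranks of its groups.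

Reading the drawing comes next. The ring of the reactant has seven atoms, six carbons and one sulfur, and the sulfur carries two oxygens. S9 sits between two methylene carbons, C4 and C6. C4 is joined to C8, and C6 is joined to C2. C10 carries a methyl group, C1 carries an isopropyl group, and C10 and C1 are bonded to each other. C4-S9 and C6-S9 break, and the sulfur leaves with its two oxygens. C4-C8, C2-C6 and C10-C1 each rise to a double bond, while C8-C10 and C1-C2 each drop to a single bond. That much is plain from the two sides of the arrow.

The forecaster reasoned that C4 and C6 were both plain methylene centres with no substituents. It judged that neither carbon-sulfur bond had an electronic bias that would make it trail the other. Both bonds should therefore break in a nearly synchronous way, with the C4 side equal to the C6 side at the saddle point. The forecaster pictured one shared stretch for the two bonds and put a single length on both.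

For the energy, the forecaster reasoned that the redistribution of electrons would be spread over six carbons. It assumed that the leaving group would be excellent, and it expected the methyl and isopropyl groups to lower the barrier only slightly. The forecaster inferred a barrier figure from these points. The forecaster concluded that the transition state would be central because bond breaking would stand midway and the product geometry would still be distant.

Now the energies. The level is ωB97M-V/def2-TZVP//B3LYP-D3(BJ)/def2-SVP in the gas phase and the energies are given in electronic energy, unless something else is named; a barrier is counted from the reactant at its lowest located minimum. For the whole step, the calculation gives a reaction energy of 27.4 kcal/mol in electronic energy between the separate, relaxed molecules of the two sides at ωB97M-V/def2-TZVP//B3LYP-D3(BJ)/def2-SVP in the gas phase. The climb to the saddle point is the next question, and here the path has a barrier in electronic energy above the reactant at its lowest located minimum at ωB97M-V/def2-TZVP//B3LYP-D3(BJ)/def2-SVP in the gas phase that comes to 41.4 kcal/mol. The blind forecast of 27.0 kcal/mol for the barrier in electronic energy above the reactant at its lowest located minimum at ωB97M-V/def2-TZVP//B3LYP-D3(BJ)/def2-SVP in the gas phase lies 14.4 kcal/mol under the calculated value.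

On to the geometry. The path has a single stage, and the saddle point carries a single imaginary frequency of 245i cm-1. Taking the sulfur's bond to C4, the path opens with C4-S9 measuring 1.85 Å at the reactant end of the path, and the optimised saddle point has C4-S9 measuring 2.52 Å at the transition state. The forecast of 2.30 Å for C4-S9 is 0.22 Å shorter than the calculated value. The bond to C6 opens with C6-S9 measuring 1.85 Å at the reactant end of the path, and then comes C6-S9 measuring 2.28 Å at the transition state. The forecast of 2.30 Å for C6-S9 is 0.02 Å longer than the calculated value and counts as a hit.

Next, the motion across the saddle point. Of the stretching of the two breaking bonds in the imaginary mode, C4-S9 makes up 34%, and of the stretching of the two breaking bonds in the imaginary mode, C6-S9 makes up 66%.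

Then the electrons. The charges are IAO charges and the bond orders are of Wiberg's kind, in the IAO basis, at B3LYP-D3(BJ)/def2-SVP. The two carbon-sulfur bonds stand at a bond order of 0.19 for C4-S9 at the transition state and a bond order of 0.32 for C6-S9. Along the six carbons the calculation has a bond order of 1.60 for C4-C8, a bond order of 1.45 for C10-C1 and a bond order of 1.47 for C2-C6. Beside these stand a bond order of 1.28 for C8-C10 and a bond order of 1.32 for C1-C2.

The charges come in pairs, one atom at a time. Sulfur has a charge of 1.90 e on S9 at the reactant end of the path and then a charge of 1.46 e on S9 at the transition state. The methylene carbon on one side has a charge of -0.44 e on C4 at the reactant end of the path and then a charge of -0.30 e on C4 at the transition state. The one on the other side has a charge of -0.44 e on C6 at the reactant end of the path and then a charge of -0.34 e on C6 at the transition state.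

How far have the breaking bonds come at the saddle point? C4-S9 stands at 74% of its change in bond order, and C6-S9 stands at 59% of its change in bond order. The two breaking bonds have made 66% of their change in bond order on average. The blind forecast that the transition state would be central does not hold: the saddle point is late.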